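At the reactant end of the path stands `C[CH:1](O)[C:2]1=[C:3]([NH2:4])C1`. A three-membered ring holds the double bond between C2 and C3. C3 carries the amino nitrogen N4. C2 carries the side chain that begins at C1, and C1 bears a methyl group, a hydroxyl group and the hydrogen H1.

The product is `C/[C:1](O)=[CH:2]\C[C-:3]=[NH2+:4]`. Reading one drawing against the other gives the list of changes. C1-H1 breaks. C2-H1 forms. C2-C3 breaks, and with it the ring opens. C1-C2 rises to a double bond, and so does C3-N4. H1 therefore moves from one carbon to its neighbour, while the carbon that receives it lets go of C3.

Three questions are open. Do the hydrogen shift and the ring opening go along the path side by side, or one after the other? Where on the path does the transition state lie? How high is the barrier?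

Two conventions are needed to follow the atoms. For the bonds, by bond order is meant the Wiberg bond order in the IAO basis, by charge the IAO charge. For the energies, barriers are counted from the minimum at the reactant end of the path; unless something else is named they are given in electronic energy, in the gas phase, at B3LYP-D3(BJ)/def2-SVP.

The place to look at the start of the stretch is the triangle of C1, H1 and C2, with the ring bond beside it. In the calculation, at 4% of the stretch of the path in which the bonds change the electronic energy at B3LYP-D3(BJ)/def2-SVP in the gas phase is 41.4 kcal/mol above the minimum at the reactant end of the path, with C2-H1 at 1.63 Å (bond order 0.08), C2-C3 at 1.33 Å (1.68), C1-H1 at 1.21 Å (0.76).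

Where is the saddle point? The computed path has its answer: the transition state lies at 27% of the stretch of the path in which the bonds change.

What do H1 and the ring bond look like there? The same three bonds are to be read again, above all the two distances from H1 to its two carbons. For the optimised saddle point, at 27% of the stretch of the path in which the bonds change the electronic energy at B3LYP-D3(BJ)/def2-SVP in the gas phase is 68.7 kcal/mol above the minimum at the reactant end of the path, with C2-H1 at 1.21 Å (bond order 0.59), C2-C3 at 1.40 Å (1.21), C1-H1 at 1.62 Å (0.27).

Now the two bonds to H1 themselves. Does one hand over while the other receives? On this, along the path C1-H1 and C2-H1 change together.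

That leaves the ring bond and its place in the sequence. As for the hydrogen's new bond, along the path C2-C3 lags behind C2-H1. As for the hydrogen's old bond, along the path C2-C3 lags behind C1-H1.

Does this sequence divide the path into separate parts? By the energy profile, the path runs in one stage.

The remaining question is the height of the climb. The path's own level yields a 68.7 kcal/mol barrier in electronic energy above the minimum at the reactant end of the path at B3LYP-D3(BJ)/def2-SVP in the gas phase. On the same geometries the second level yields a 72.3 kcal/mol barrier in electronic energy above the minimum at the reactant end of the path at ωB97M-V/def2-TZVP//B3LYP-D3(BJ)/def2-SVP in the gas phase.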